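What could the forecaster see? The two structures, the bonds that change and the question asked. What could it not see? Any number of the calculation. You are in the same seat now, so read the structures with it.

Here is the step as drawn: `CC[CH:6]=[C:2]=O.BrC=[C:3]=[O:4]>>CC[C@@H:6]1[C:2](=O)[O:4]/[C:3]1=C\Br`. As drawn, from left to right, this step is a [2+2] cycloaddition of two ketenes to a 4-alkylidene beta-lactone (the diketene type). Partner A is `CC[CH:6]=[C:2]=O`, which bears C2 and C6, and partner B is `[O:4]=[C:3]=CBr`, which bears C3 and O4.

Read it atom by atom. Partner A carries an ethyl group on C6, and C2 is its central ketene carbon. Partner B carries a bromine on the carbon next to C3, and O4 is its ketene oxygen. The product as drawn holds a four-membered ring with a carbonyl group in it, and the bromine is bonded to a carbon of an exocyclic double bond. Two bonds form, C6-C3 and C2-O4.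

What would you make of that with nothing but a pencil? The forecaster reasoned that the ethyl group should make C6 the nucleophilic end. The forecaster thought that the bromine would pull electron density away from C3 and make that carbon the electrophilic centre. The forecaster concluded that C6-C3 should lead and that C2-O4 should close mostly beyond the saddle point. The forecaster expected C6-C3 to be substantially formed at the saddle point and C2-O4 to be still long. What about the height of the barrier? The forecaster reasoned that both ketenes would have to bend out of linearity, and it thought that the polar activation from the bromine and the ethyl group would lower the barrier somewhat. The forecaster inferred a barrier height from that balance. The forecaster pictured one bond advanced, the other still open and both ketenes bent, and it concluded that the transition state would sit in the middle of the path.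

Now to the calculation, one item at a time. Start with the new bond between C6 and C3. The optimised structure has C6-C3 measuring 1.67 Å at the transition state. The forecast of 2.00 Å for C6-C3 was 0.33 Å too long. For scale, the path ends with C6-C3 measuring 1.51 Å at the product end of the path.

What about C2-O4? Here the optimised geometry shows C2-O4 measuring 2.44 Å at the transition state. The forecast of 2.35 Å for C2-O4 was 0.09 Å too short, which counts as a hit. For scale again, the path closes with C2-O4 measuring 1.40 Å at the product end of the path.

To follow the electrons you need two terms: by bond order is meant the Wiberg bond order in the IAO basis, by charge the IAO charge, at B3LYP-D3(BJ)/def2-SVP. How far has each new bond come? C6-C3 has made 70% of its change in bond order at the transition state, and C2-O4 has made 13% of its change in bond order. In bond orders, the calculation has a C6-C3 bond order of 0.68 and a C2-O4 bond order of 0.13. The two bonds of the ketenes themselves stand at a C6-C2 bond order of 1.19 and a C3-O4 bond order of 1.49. The two forming bonds have made 41% of their change in bond order on average, with a synchronicity of 0.31 at the transition state.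

What sort of saddle point is this, then? The blind forecast that the transition state would be central holds: this is a central transition state. Along the path the bonds change in one stage.

Where has the charge gone between the two molecules? Partner A has given up 0.50 e of charge at the transition state, and partner B has taken up 0.50 e of charge at the transition state. The frontier orbitals belong beside that, and the gap from the HOMO of partner A to the LUMO of partner B at B3LYP-D3(BJ)/def2-SVP, 3.9 eV, is smaller than the gap from the HOMO of partner B to the LUMO of partner A at B3LYP-D3(BJ)/def2-SVP, 5.5 eV.

Now the energy, and you need its terms as well: barriers are counted from the complex of the two partners; unless something else is named they are given in electronic energy, in the gas phase, at ωB97M-V/def2-TZVP//B3LYP-D3(BJ)/def2-SVP. Distorting the partners has a price, and the electronic distortion energy of partner A at B3LYP-D3(BJ)/def2-SVP in the gas phase, 12.3 kcal/mol, is smaller than that of partner B, 27.5 kcal/mol. Against that price stands an electronic interaction energy of -28.1 kcal/mol between the two distorted partners at the transition state at B3LYP-D3(BJ)/def2-SVP in the gas phase. Over the whole step the calculation has a -32.0 kcal/mol reaction energy in electronic energy between the minima at the two ends of the path at ωB97M-V/def2-TZVP//B3LYP-D3(BJ)/def2-SVP in the gas phase.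

And how high is the climb? The calculation arrives at a barrier in electronic energy above the complex of the two partners at ωB97M-V/def2-TZVP//B3LYP-D3(BJ)/def2-SVP in the gas phase that comes to 14.8 kcal/mol. The blind forecast of 22.0 kcal/mol for the barrier in electronic energy above the complex of the two partners at ωB97M-V/def2-TZVP//B3LYP-D3(BJ)/def2-SVP in the gas phase was 7.2 kcal/mol too high.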